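The ring in which the bonds change has five atoms, and the reaction as drawn labels them: `C[N-:6][N+:3]#[C:2]C(F)(F)F.C[C:7]#[C:4]c1ccoc1>>C[n:6]1[n:3][c:2](C(F)(F)F)[c:7](C)[c:4]1-c1ccoc1`. As drawn, from left to right, this step is a 1,3-dipolar cycloaddition of a nitrile imine to an alkyne.

N6 carries a methyl group and the formal negative charge, and N3 carries the formal positive charge. C2 bears the trifluoromethyl group. Across the alkyne, C7 bears a methyl group and C4 the furan ring. Two new bonds close the ring: C2-C7 and N6-C4. How high is the pass between the two ends of this step, from where is it counted, and how does its height depend on the level of theory?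

Take the height first. The setting, unless another is named: electronic energy, ωB97M-V/def2-TZVP//B3LYP-D3(BJ)/def2-SVP, the gas phase; a barrier is measured from the separated molecules. Between the partners and the saddle point the calculation finds a 9.1 kcal/mol barrier above the separated molecules, in electronic energy at ωB97M-V/def2-TZVP//B3LYP-D3(BJ)/def2-SVP in the gas phase.

What becomes of that height when the count starts elsewhere? The two partners also form a complex, a minimum of its own at the reactant end of the path. That start gives a 14.2 kcal/mol barrier above the complex of the two partners, in electronic energy at ωB97M-V/def2-TZVP//B3LYP-D3(BJ)/def2-SVP in the gas phase. How far apart do the two zeros lie at the level of the geometries? Counted from the complex of the two partners the barrier in electronic energy at B3LYP-D3(BJ)/def2-SVP in the gas phase is 7.4 kcal/mol higher than counted from the separated molecules. One caution: in a basis of this size each partner borrows the other's basis functions once the two are close, which lowers the complex and the transition state by a few kcal/mol against the separated molecules (basis-set superposition).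

Now the level of theory. The geometries stay fixed while the energy is taken again with other methods. What does each method give? The barrier in electronic energy above the separated molecules in the gas phase, always with the saddle point and the minima on both sides as optimised at B3LYP-D3(BJ)/def2-SVP, comes to 4.0 kcal/mol at B3LYP-D3(BJ)/def2-SVP, 10.9 kcal/mol at M06-2X/def2-TZVP, 7.5 kcal/mol at PBE0-D3(BJ)/def2-TZVP, 8.6 kcal/mol at ωB97X-D/6-311+G(d,p) and 9.1 kcal/mol at ωB97M-V/def2-TZVP. How large is each shift against the level of the geometries? First, set against B3LYP-D3(BJ)/def2-SVP, M06-2X/def2-TZVP//B3LYP-D3(BJ)/def2-SVP raises the barrier, counted from the separated molecules, by 6.9 kcal/mol, both in electronic energy in the gas phase. Next, set against B3LYP-D3(BJ)/def2-SVP, PBE0-D3(BJ)/def2-TZVP//B3LYP-D3(BJ)/def2-SVP raises the barrier, counted from the separated molecules, by 3.5 kcal/mol, both in electronic energy in the gas phase. Last, set against B3LYP-D3(BJ)/def2-SVP, ωB97X-D/6-311+G(d,p)//B3LYP-D3(BJ)/def2-SVP raises the barrier, counted from the separated molecules, by 4.6 kcal/mol, both in electronic energy in the gas phase.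

Where does the step lead? The path ends at the ring product `C[c:7]1[c:2](C(F)(F)F)[n:3][n:6](C)[c:4]1-c1ccoc1`, with C2-C7 and N6-C4 in place. The step has a reaction energy of -110.3 kcal/mol between the minima at the two ends of the path, in electronic energy at ωB97M-V/def2-TZVP//B3LYP-D3(BJ)/def2-SVP in the gas phase. The step shows a reaction energy of -106.0 kcal/mol between the minima at the two ends of the path, in electronic energy at B3LYP-D3(BJ)/def2-SVP in the gas phase.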